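What happens, bond by bond, when these two molecules meet in `O=[C:2]=[C:5](F)F.COC(=O)C[C:7]#[C:1]C(F)(F)F>>COC(=O)C[C:7]1=[C:1](C(F)(F)F)[C:2](=O)[C:5]1(F)F`?

Start with the bonds. Two have to form, C5-C7 and C2-C1. Nothing has to break outright, yet C5-C2 drops to a single bond, and C1-C7, triple as drawn, ends up double. The product holds a four-membered ring. As drawn, from left to right, this step is a [2+2] cycloaddition of a ketene with an alkyne to a cyclobutenone. Partner A is `O=[C:2]=[C:5](F)F`, which bears C2 and C5, and partner B is `COC(=O)C[C:7]#[C:1]C(F)(F)F`, which bears C1 and C7.

Now look at what sits on those four carbons. C2 carries the oxygen and C5 the two fluorines. C1 carries the trifluoromethyl group, and C7 a methylene group with the ester group on it. Each partner therefore brings two unlike ends to the new ring.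

That leaves three things open. Do the two new bonds grow in step, or does one run in front? Which partner gives electrons? And how high is the barrier, and where does the step end?

Take the geometry at the top of the path. The calculation finds 2.82 Å for C5-C7 and 2.00 Å for C2-C1 at the transition state. As a yardstick, the two bonds measure C5-C7 at 1.53 Å at the product end of the path and C2-C1 at 1.50 Å. A second measure joins the lengths: by bond order is meant the Wiberg bond order in the IAO basis, by charge the IAO charge, at B3LYP-D3(BJ)/def2-SVP. For the new bonds, the bond order of C5-C7 at the transition state, 0.08, is smaller than that of C2-C1, 0.32. Put as progress, C5-C7 has made 8% of its change in bond order at the transition state, and C2-C1 has made 32% of its change in bond order. On average the two forming bonds stand at 20% of their change in bond order. The two multiple bonds of the starting molecules stand at C5-C2 with a bond order of 1.47 and C1-C7 with a bond order of 2.43.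

On the sequence, along the path C2-C1 changes before C5-C7. The path runs in two stages through a single transition state, with no minimum between them. As for its place on the path, the saddle point is early, with a synchronicity of 0.41 at the transition state.

Energies enter from here on. What follows is free energy (harmonic, 1 M) at ωB97M-V/def2-TZVP on geometries from B3LYP-D3(BJ)/def2-SVP in the gas phase, with each barrier counted from the separated molecules, wherever nothing else is named.

Which partner gives electrons? Partner B has given up 0.17 e of charge at the transition state, and partner A has taken up 0.17 e of charge at the transition state. Among the frontier orbitals, the gap from the HOMO of partner A to the LUMO of partner B at B3LYP-D3(BJ)/def2-SVP, 6.2 eV, is larger than the gap from the HOMO of partner B to the LUMO of partner A at B3LYP-D3(BJ)/def2-SVP, 5.1 eV.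

How high is the climb? The calculation gives a 19.8 kcal/mol barrier at ωB97M-V/def2-TZVP//B3LYP-D3(BJ)/def2-SVP in the gas phase, in free energy (harmonic, 1 M), above the separated molecules.

And where does the step end? The path closes with a reaction energy of -58.9 kcal/mol at ωB97M-V/def2-TZVP//B3LYP-D3(BJ)/def2-SVP in the gas phase, in free energy (harmonic, 1 M), between the separate, relaxed molecules of the two sides.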